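What happens to the atoms in this step, `CC(=O)c1ccc[c:9]([O:8]/[C:4](C)=[N:6]/C)c1>>CC(=O)c1ccc[c:9]([N:6](C)[C:4](C)=[O:8])c1`, what barrier do two kinds of calculation give for it, and what does that say for a next step of its class?

The bond to be made is C9-N6 and the bond to be broken is C9-O8. The step drawn here, read from left to right, is a Chapman rearrangement. Start with the reactant, `C/[N:6]=[C:4](\C)[O:8][c:9]1cccc(C(C)=O)c1`, an imidate built on a benzene ring. The ring carbon C9 carries O8, and O8 is joined by a single bond to C4. C4 bears a methyl group and is joined to N6 by a double bond. N6 carries a methyl group of its own and has no bond to the ring. Elsewhere on the six-membered ring stands an acetyl group, with one ring carbon between C9 and the carbon that bears it. None of the acetyl group's bonds stands among those that change, and it is drawn alike on both sides. The atoms O8, C4 and N6 make a chain of three on C9, and the ring carbon exchanges one end of that chain for the other. No atom enters or leaves the molecule between the two structures. In the product, `CC(=O)c1ccc[c:9]([N:6](C)[C:4](C)=[O:8])c1`, a tertiary amide, the new bond C9-N6 gives N6 three single bonds, to C9, to C4 and to its methyl group. C4-N6 drops to a single bond, and O8-C4 rises to a double bond, so O8 is a carbonyl oxygen that bears C4 alone.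

Both barriers are electronic energies in the gas phase, counted from the reactant at its lowest located minimum, on geometries from B3LYP-D3(BJ)/def2-SVP. At B3LYP-D3(BJ)/def2-SVP this step's barrier is 40.7 kcal/mol, at B3LYP-D3(BJ)/def2-TZVP 39.3 kcal/mol: a move by -1.4 kcal/mol. Among the 102 steps of its class computed alike the median move is -0.5 kcal/mol; between -1.8 kcal/mol and +0.1 kcal/mol lie eight of ten: this step lies inside that span. Between B3LYP-D3(BJ)/def2-SVP and B3LYP-D3(BJ)/def2-TZVP the class's median move is small, -0.5 kcal/mol: on a next step of this class computed alike it is the allowance that counts: 1.3 kcal/mol around the barrier at B3LYP-D3(BJ)/def2-SVP with the median added, as in eight of ten or more of these steps. This step's own sum, 40.2 kcal/mol, misses its barrier at B3LYP-D3(BJ)/def2-TZVP by 0.9 kcal/mol: within the allowance.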